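How does the ring `C[c:4]1[n:3][n:2][cH:9][n:6][n:11]1` add to the alkene `C/[CH:7]=[CH:5]/SC`, which bonds change along the way, and how high is the barrier of this step? The ring is a six-membered ring of four nitrogens and two carbons. Its carbon C4 carries a methyl group and stands between N3 and N11, while its carbon C9 carries a hydrogen and stands between N2 and N6. In the alkene, C5 carries the methylthio group and C7 carries a methyl group. The step as drawn is `C[c:4]1[n:3][n:2][cH:9][n:6][n:11]1.CS/[CH:5]=[CH:7]/C>>CS[C@@H:5]1[C@@:4]2(C)[N:3]=[N:2][C@H:9]([N:6]=[N:11]2)[C@H:7]1C`. Two bonds form, C4-C5 and C9-C7. C5-C7 drops to a single bond, as do C4-N3, C4-N11, N2-C9 and N6-C9, while N3-N2 and N11-N6 each rise to a double bond. The adduct therefore holds C4 and C9 linked through N3 and N2, through N6 and N11, and through C5 and C7.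

The forecaster reasoned that the four ring nitrogens would make the ring the electron-poor partner and that the sulfur lone pair would make the alkene the electron-rich one. The largest nucleophilic character should then fall on C7, the carbon remote from sulfur. C9 should be the better electrophile, since the methyl group on C4 should donate a little density. The forecaster concluded that C9-C7 should therefore change before C4-C5. The forecaster expected a single concerted transition state with no intermediate, since it judged that neither end would be stabilized enough as a zwitterion. The forecaster thought the reaction should be fairly easy for these partners, but it argued that the substituents on the alkene and the twisting of the ring out of planarity would add to the barrier. It expected an early transition state, since it judged the whole step strongly exothermic.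

Now the calculation. Its terms are these: the level is B3LYP-D3(BJ)/def2-SVP in the gas phase and the energies are given in electronic energy, unless something else is named; a barrier is counted from the complex of the two partners. The bond orders are of Wiberg's kind, in the IAO basis and the charges are IAO charges.

The two forming bonds are the ones to watch along the path: at 2% of the stretch of the path in which the bonds change the electronic energy at B3LYP-D3(BJ)/def2-SVP in the gas phase is 7.2 kcal/mol above the complex of the two partners, with C4-C5 at 2.75 Å (bond order 0.04), C9-C7 at 2.57 Å (0.07).

Where does the top of the climb lie? The transition state lies at 50% of the stretch of the path in which the bonds change. The calculation gives this step a 20.1 kcal/mol barrier in electronic energy above the complex of the two partners at B3LYP-D3(BJ)/def2-SVP in the gas phase. Beside it stands a 22.3 kcal/mol barrier in electronic energy above the complex of the two partners at ωB97M-V/def2-TZVP//B3LYP-D3(BJ)/def2-SVP in the gas phase. On the height, the blind forecast of 17.0 kcal/mol for the barrier in electronic energy above the complex of the two partners at B3LYP-D3(BJ)/def2-SVP in the gas phase was 3.1 kcal/mol too low. The blind forecast that the transition state would be early does not hold: judged by how far the bond changes have come, the transition state is central.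

Do the two new bonds change together or one after the other? C9-C7 reaches half of its change at 49% of the stretch of the path in which the bonds change, and C4-C5 reaches half of its change at 67% of that stretch. At the transition state, C9-C7 is further along than C4-C5. As for the sequence, the blind forecast that C9-C7 would change before C4-C5 along the path holds: along the path C4-C5 lags behind C9-C7.

Next in view are the same two bonds on the way to the product: at 75% of the stretch of the path in which the bonds change the electronic energy at B3LYP-D3(BJ)/def2-SVP in the gas phase is 12.1 kcal/mol above the complex of the two partners, with C4-C5 at 2.07 Å (bond order 0.56), C9-C7 at 1.68 Å (0.81).

Regarding the number of stages, the blind forecast that the path would run in one stage holds: the path has a single stage.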